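The nitrone `[CH2:9]=[N+:2]([O-:6])CC` carries an ethyl group on its middle atom N2, which is formally positive. The same atom holds the formally negative oxygen O6 and the methylene carbon C9, which bears two hydrogens and no other substituent. The imine `CC/[CH:7]=[N:1]/C` has an ethyl group and one hydrogen on its carbon C7, and a methyl group on its nitrogen N1. The reacting atoms of the nitrone are C9 and O6; those of the imine are C7 and N1. Joined as drawn, the two partners give `CC[N+:2](=[CH2:9])[O-:6].CC/[CH:7]=[N:1]/C>>CC[N:2]1[CH2:9][C@H:7](CC)[N:1](C)[O:6]1`.

Two bonds form: C9-C7 and O6-N1. Each of C9-N2 and C7-N1 drops to a single bond. N2 takes part in neither new bond, and its ethyl group stays in place. The product `CC[C@H:7]1[CH2:9][N:2](CC)[O:6][N:1]1C` contains a ring of five atoms, made up of two carbons and three heteroatoms, in which O6 stands between N2 and N1. The formal charges on N2 and O6 are gone in the drawn product. C7 is now a stereocentre with its ethyl group and one hydrogen, and it is bonded to C9 and N1. C9 keeps its two hydrogens, and N1 keeps its methyl group.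

The step drawn here, read from left to right, is a 1,3-dipolar cycloaddition of a nitrone to an imine. This way round is one of two ways in which these two partners could add; calculation alone does not settle which way such partners take in an experiment. The transition state on this path is endo: the ethyl group on C7 points to the side of N2, the dipole's middle atom.

Energies and bond orders enter from here on. Unless something else is named, an energy here is an electronic energy at B3LYP-D3(BJ)/def2-SVP in the gas phase and a barrier is counted from the complex of the two partners. By bond order is meant the Wiberg bond order in the IAO basis.

What distances separate C9 from C7 and O6 from N1 on the climb? 24% of the way along the stretch of the path in which the bonds change, the electronic energy at B3LYP-D3(BJ)/def2-SVP in the gas phase lies 15.4 kcal/mol above the complex of the two partners; C9-C7 measures 2.35 Å (bond order 0.14), O6-N1 measures 2.41 Å (0.09). Where does the transition state lie? 53% of the stretch of the path in which the bonds change lies before the transition state. How high does it stand? In the calculation the transition state carries a 24.3 kcal/mol barrier above the complex of the two partners, in electronic energy at B3LYP-D3(BJ)/def2-SVP in the gas phase, and beside this stands a 28.3 kcal/mol barrier above the complex of the two partners, in electronic energy at ωB97M-V/def2-TZVP//B3LYP-D3(BJ)/def2-SVP in the gas phase. How far have the two forming bonds come at that point? At the transition state the two forming bonds stand, on average, at 47% of their change in bond order; under 40% counts as early and over 60% as late, so it is central; the per cent of the stretch measures something else, the place on the way. Along the path the bonds change in one stage.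

What do C9-C7 and O6-N1 measure on the far side of the transition state? 73% of the way along the stretch of the path in which the bonds change, the electronic energy at B3LYP-D3(BJ)/def2-SVP in the gas phase lies 20.6 kcal/mol above the complex of the two partners; C9-C7 measures 1.65 Å (bond order 0.84), O6-N1 measures 2.00 Å (0.53). The point at 73% of that stretch is not the path's end: its energy stands 10.0 kcal/mol above the minimum at the product end of the path. The step has a 10.6 kcal/mol reaction energy between the minima at the two ends of the path, in electronic energy at B3LYP-D3(BJ)/def2-SVP in the gas phase.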